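Read from left to right, `COC(=O)C[N+:8](=[CH2:7])[O-:1].COC[C:3]#[C:5]C>>COC[C:3]1=[C:5](C)[O:1][N:8](CC(=O)OC)[CH2:7]1` needs two new bonds, C7-C3 and O1-C5. No bond has to be cut outright. C7-N8 drops to a single bond, and C3-C5, triple on the left, is double on the right.

C7 is the methylene carbon on N8, and O1 is the oxygen on N8; on the left, N8 carries a formal plus charge and O1 a formal minus charge. C3 and C5 are the two carbons of the triple bond: C3 bears the methoxymethyl group and C5 the methyl group. The product as drawn holds a ring of five atoms, O1, N8, C7, C3 and C5, with the ester side chain on N8.

As drawn, from left to right, this step is a 1,3-dipolar cycloaddition of a nitrone to an alkyne.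

The saddle point and the minima on both sides were optimised at B3LYP-D3(BJ)/def2-SVP, and every other level below is a single point on those structures. What is the barrier at the level of the geometry, what is the reaction energy, and what do the other levels give for each?

For the energies below, the level is B3LYP-D3(BJ)/def2-SVP in the gas phase, the energies are given in electronic energy and a barrier is counted from the separated molecules, unless something else is named. The calculation gives a barrier of 2.4 kcal/mol at B3LYP-D3(BJ)/def2-SVP in the gas phase, in electronic energy, above the separated molecules. For the whole step it finds a -56.5 kcal/mol reaction energy at B3LYP-D3(BJ)/def2-SVP in the gas phase, in electronic energy, between the separate, relaxed molecules of the two sides.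

What happens when the functional stays and the basis set is exchanged? This single point yields a barrier of 1.7 kcal/mol at B3LYP-D3(BJ)/6-31G(d)//B3LYP-D3(BJ)/def2-SVP in the gas phase, in electronic energy, above the separated molecules. The same saddle point also stands at a barrier of 14.0 kcal/mol at B3LYP-D3(BJ)/6-31G(d)//B3LYP-D3(BJ)/def2-SVP in the gas phase, in electronic energy, above the complex of the two partners. Keep basis-set superposition in mind: with a double-zeta basis, partners that sit close use each other's basis functions, so the complex and the saddle point both come out a few kcal/mol too low relative to the separated molecules. For the whole step, the same single point has a -57.7 kcal/mol reaction energy at B3LYP-D3(BJ)/6-31G(d)//B3LYP-D3(BJ)/def2-SVP in the gas phase, in electronic energy, between the separate, relaxed molecules of the two sides. What is the shift in the barrier? From B3LYP-D3(BJ)/def2-SVP to B3LYP-D3(BJ)/6-31G(d)//B3LYP-D3(BJ)/def2-SVP the barrier, counted from the separated molecules, moves by 0.7 kcal/mol: the two values count as about the same; both barriers are in electronic energy in the gas phase.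

Now the functional and the basis set are both exchanged. What does M06-2X/def2-TZVP make of these structures? Its single point yields a barrier of 10.2 kcal/mol at M06-2X/def2-TZVP//B3LYP-D3(BJ)/def2-SVP in the gas phase, in electronic energy, above the separated molecules. Beside that barrier stands a -53.4 kcal/mol reaction energy at M06-2X/def2-TZVP//B3LYP-D3(BJ)/def2-SVP in the gas phase, in electronic energy, between the separate, relaxed molecules of the two sides. From B3LYP-D3(BJ)/def2-SVP to M06-2X/def2-TZVP//B3LYP-D3(BJ)/def2-SVP the barrier, counted from the separated molecules, rises by 7.8 kcal/mol; both barriers are in electronic energy in the gas phase.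

The next functional is used with that same basis set, as ωB97M-V/def2-TZVP. Here the calculation places the saddle point at a barrier of 9.0 kcal/mol at ωB97M-V/def2-TZVP//B3LYP-D3(BJ)/def2-SVP in the gas phase, in electronic energy, above the separated molecules. For the step as a whole there is a -56.1 kcal/mol reaction energy at ωB97M-V/def2-TZVP//B3LYP-D3(BJ)/def2-SVP in the gas phase, in electronic energy, between the separate, relaxed molecules of the two sides. From B3LYP-D3(BJ)/def2-SVP to ωB97M-V/def2-TZVP//B3LYP-D3(BJ)/def2-SVP the barrier, counted from the separated molecules, rises by 6.6 kcal/mol; both barriers are in electronic energy in the gas phase.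

Two levels remain, which share one functional and differ in basis set. What does ωB97X-D/6-311+G(d,p) give? The computed value is a barrier of 9.7 kcal/mol at ωB97X-D/6-311+G(d,p)//B3LYP-D3(BJ)/def2-SVP in the gas phase, in electronic energy, above the separated molecules. With it comes a -54.6 kcal/mol reaction energy at ωB97X-D/6-311+G(d,p)//B3LYP-D3(BJ)/def2-SVP in the gas phase, in electronic energy, between the separate, relaxed molecules of the two sides. From B3LYP-D3(BJ)/def2-SVP to ωB97X-D/6-311+G(d,p)//B3LYP-D3(BJ)/def2-SVP the barrier, counted from the separated molecules, rises by 7.3 kcal/mol; both barriers are in electronic energy in the gas phase.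

And what does ωB97X-D/def2-TZVP give for the same structures? This last single point has a barrier of 11.8 kcal/mol at ωB97X-D/def2-TZVP//B3LYP-D3(BJ)/def2-SVP in the gas phase, in electronic energy, above the separated molecules. Its value for the whole step is a -53.4 kcal/mol reaction energy at ωB97X-D/def2-TZVP//B3LYP-D3(BJ)/def2-SVP in the gas phase, in electronic energy, between the separate, relaxed molecules of the two sides. From B3LYP-D3(BJ)/def2-SVP to ωB97X-D/def2-TZVP//B3LYP-D3(BJ)/def2-SVP the barrier, counted from the separated molecules, rises by 9.4 kcal/mol; both barriers are in electronic energy in the gas phase.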